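`CCCS(=O)(=O)[N:7]=[S@@:6](CC)[CH2:9][CH3:2]`

H2-N7, H2-C2 and C9-S6 are the bonds to make and break in `CCCS(=O)(=O)[N:7]=[S@@:6](CC)[CH2:9][CH3:2]>>CCCS(=O)(=O)[NH:7][S:6]CC.[CH2:9]=[CH2:2]`.

As drawn, from left to right, this step is a syn elimination of a sulfilimine over five centres, the nitrogen taking the beta hydrogen, giving an alkene and a sulfenamide.

What carries these atoms at the start? The reactant `CCCS(=O)(=O)[N:7]=[S:6](CC)[CH2:9][CH3:2]` is a sulfilimine. Its sulfur S6 bears two ethyl groups, and C9 and C2 belong to one of them: C9 stands on S6, while C2 is the methyl end and bears H2. Its nitrogen N7 is drawn doubly bonded to S6 and carries a propylsulfonyl group.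

Where does each atom go? H2 passes from C2 to N7: H2-C2 breaks and H2-N7 forms. C9-S6 breaks, and C2-C9 rises to a double bond.

What comes out? Two molecules do. One is ethene, `[CH2:9]=[CH2:2]`, built from C9 and C2. The other is the sulfenamide `CCCS(=O)(=O)[NH:7][S:6]CC`, in which N7 carries the former H2, the propylsulfonyl group and S6, drawn with a single bond to S6. Its sulfur S6 bears one ethyl group.

Barriers are told in electronic energy, at B3LYP-D3(BJ)/def2-SVP; a solvent model enters by single points alone, on the geometries optimised in the gas phase; barriers are heights above the reactant at its lowest located minimum.

In the gas phase this step's barrier is 28.3 kcal/mol; in a conductor-like polarizable continuum model of acetonitrile it is 27.6 kcal/mol; that makes a shift of -0.7 kcal/mol.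

Among the steps counted for the class, 75 in all, the shift of the barrier has +3.2 kcal/mol as its median and +1.2 kcal/mol to +4.6 kcal/mol as the span of eight in ten; this step belongs to those counted and lies below that span.

Should a further step of the class come up, add 3.2 kcal/mol to its barrier in the gas phase to estimate the one in the conductor-like model of acetonitrile, in most cases within 2.0 kcal/mol, the span's greatest distance from the median; that margin is on the change of medium alone; with 2.0 kcal/mol of margin on 3.2 kcal/mol, eight cases of ten share the sign of the shift, while its size runs from +1.2 kcal/mol to +4.6 kcal/mol.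

For the step at hand, 28.3 kcal/mol plus 3.2 kcal/mol gives 31.5 kcal/mol, beside 27.6 kcal/mol computed in the conductor-like model of acetonitrile, so that 3.9 kcal/mol lies between the two, outside the margin; had nothing been added, only 0.7 kcal/mol would lie between the two: this step is served better without the rule.

How often such an estimate holds was counted on some computed cases of the class; for further cases it may hold less often.

With the geometries unchanged, a better level, ωB97M-V/def2-TZVP, gives this step a gas-phase barrier of 36.2 kcal/mol.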